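`C[Si](C)(C)O[C@H:8]1[CH2:5][CH:9]=[N:2]1`

What can be read off the drawing alone, and what has to wait for a number? The reactant is a ring of four atoms. Within it, C8 carries a hydrogen and the trimethylsilyloxy group, and it is joined to N2 and to the methylene carbon C5. C5 is joined in turn to C9, which carries one hydrogen and a double bond to N2. The step as drawn is `C[Si](C)(C)O[C@H:8]1[CH2:5][CH:9]=[N:2]1>>C[Si](C)(C)O/[CH:8]=[N:2]/[CH:9]=[CH2:5]`.

As drawn, from left to right, this step is a four-electron ring opening of a 1-azetine.

Now compare the two sides, bond by bond. C5-C8 breaks, and the ring is lost with it. C5-C9 rises to a double bond, which leaves C5 as the methylene end of an open chain. N2-C8 rises to a double bond. C9-N2 drops to a single bond. No pair of atoms that stands apart in the reactant becomes bonded. The oxygen with its silyl group stays on C8, and its bonds are absent from the list of changes.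

That much is bookkeeping, and a careful reader stops here to ask what it leaves open. How high is the barrier between the ring and the chain? Where on the path does the transition state lie? What shape does the profile have? How long is C5-C8 beyond the transition state, and what bond order does it keep there? Does the chain lie below the ring in energy at all?

Two conventions come in here, for the numbers to mean anything. What follows is electronic energy at B3LYP-D3(BJ)/def2-SVP in the gas phase wherever nothing else is named, with each barrier counted from the minimum at the reactant end of the path. By bond order is meant the Wiberg bond order in the IAO basis.

First, then, the height. The calculation finds a barrier of 20.3 kcal/mol in electronic energy above the minimum at the reactant end of the path at B3LYP-D3(BJ)/def2-SVP in the gas phase. Beside it stands a barrier of 23.1 kcal/mol in electronic energy above the minimum at the reactant end of the path at ωB97M-V/def2-TZVP//B3LYP-D3(BJ)/def2-SVP in the gas phase.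

Where on the path does that maximum stand? The transition state lies at 42% of the stretch of the path in which the bonds change. And how far have the bond changes come there? Judged by how far the bond changes have come, the transition state is central. What about the profile as a whole? The path has a single stage.

The one bond that breaks deserves its own look. At what point of the path has C5-C8 gone through the middle of its change? C5-C8 reaches half of its change at 45% of the stretch of the path in which the bonds change.

The next place to look at is a point beyond the transition state. What is left of C5-C8 there? 51% into the stretch of the path in which the bonds change, the electronic energy at B3LYP-D3(BJ)/def2-SVP in the gas phase stands at 19.1 kcal/mol above the minimum at the reactant end of the path; C5-C8 is 2.12 Å long (bond order 0.42).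

And at the close of the stretch, how much of C5-C8 remains? 100% into that stretch the energy stands at -1.1 kcal/mol; C5-C8 is 2.49 Å long (bond order 0.10). The point at 100% of that stretch is not the path's end: its energy stands 18.3 kcal/mol above the minimum at the product end of the path. The step has a reaction energy of -19.4 kcal/mol in electronic energy between the minima at the two ends of the path at B3LYP-D3(BJ)/def2-SVP in the gas phase.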